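In `[CH2:7]=[CH:6][C:9](=[CH2:8])F` a fluorine atom sits on C9, an inner carbon of the conjugated chain, and a hydrogen sits on the other inner carbon, C6. The two methylene ends are C7, next to C6, and C8, next to C9. In `C[C:5](C)=[CH:1]C(=O)C(F)(F)F` the double bond joins C5 and C1: C5 carries two methyl groups and C1 carries one hydrogen and the trifluoroacetyl group. The carbonyl carbon of that group therefore stands next to C1. With labels on the reacting atoms, the two molecules combine as `F[C:9]([CH:6]=[CH2:7])=[CH2:8].C[C:5](C)=[CH:1]C(=O)C(F)(F)F>>C[C:5]1(C)[CH2:7][CH:6]=[C:9](F)[CH2:8][C@H:1]1C(=O)C(F)(F)F`. The step drawn here, read from left to right, is a Diels-Alder reaction.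

Two bonds form, C7-C5 and C8-C1, and a six-membered ring closes in the product. C5-C1, C7-C6 and C9-C8 each drop to a single bond, and C6-C9 rises to a double bond. The fluorine atom stays on C9, and both methyl groups stay on C5.

The saddle point and the minima on both sides were optimised at B3LYP-D3(BJ)/def2-SVP in the gas phase. At the saddle point the reacting atoms form a ring of six atoms; the shape is endo, with trifluoroacetyl as the reference group, and s-cis. Three further levels then enter as single points on those geometries. What does each of these levels do to the barrier, and in which direction? How high does the barrier then stand at each one?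

For the numbers that now come, unless something else is named, an energy here is an electronic energy at B3LYP-D3(BJ)/def2-SVP in the gas phase and a barrier is counted from the separated molecules. Start with one term of the energy: at B3LYP-D3(BJ)/def2-SVP, in electronic energy, the D3(BJ) dispersion term lowers the barrier, counted from the separated molecules, by 12.0 kcal/mol. The next level in the series brings a different name on both counts, method and basis set: from B3LYP-D3(BJ)/def2-SVP to PBE0-D3(BJ)/def2-TZVP//B3LYP-D3(BJ)/def2-SVP the barrier, counted from the separated molecules, rises by 1.7 kcal/mol; both barriers are in electronic energy in the gas phase. Turning to the remaining level, from B3LYP-D3(BJ)/def2-SVP to ωB97M-V/def2-TZVP//B3LYP-D3(BJ)/def2-SVP the barrier, counted from the separated molecules, rises by 6.7 kcal/mol; both barriers are in electronic energy in the gas phase.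

With those shifts stated, the barriers themselves can stand in the same order. In the calculation, level after level on the same structures (the saddle point and the minima on both sides, from B3LYP-D3(BJ)/def2-SVP), the barrier in electronic energy above the separated molecules in the gas phase reads 15.3 kcal/mol at B3LYP-D3(BJ)/def2-SVP, 27.3 kcal/mol at B3LYP/def2-SVP, 17.0 kcal/mol at PBE0-D3(BJ)/def2-TZVP and 22.0 kcal/mol at ωB97M-V/def2-TZVP.

What energy separates the two sides of the step at each of these levels? The step has a -39.2 kcal/mol reaction energy between the separate, relaxed molecules of the two sides, in electronic energy at B3LYP-D3(BJ)/def2-SVP in the gas phase. Next in the series comes a -28.3 kcal/mol reaction energy between the separate, relaxed molecules of the two sides, in electronic energy at B3LYP/def2-SVP//B3LYP-D3(BJ)/def2-SVP in the gas phase. The remaining two levels give a -42.2 kcal/mol reaction energy between the separate, relaxed molecules of the two sides, in electronic energy at PBE0-D3(BJ)/def2-TZVP//B3LYP-D3(BJ)/def2-SVP in the gas phase and a -41.4 kcal/mol reaction energy between the separate, relaxed molecules of the two sides, in electronic energy at ωB97M-V/def2-TZVP//B3LYP-D3(BJ)/def2-SVP in the gas phase.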